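The 2-methoxyphenyl member: `COc1ccccc1[CH2:1][CH2:8][S@@:7](C)=[O:2]>>COc1ccccc1[CH:1]=[CH2:8].C[S:7][OH:2]`

The trimethylsiloxy member: `C[Si](C)(C)O[CH2:1][CH2:8][S@@:7](C)=[O:2]>>C[S:7][OH:2].C[Si](C)(C)O[CH:1]=[CH2:8]`

Taken from left to right as drawn, each of the two reactions is a sulfoxide syn elimination.

The 2-methoxyphenyl member and the trimethylsiloxy member share one reacting core. Left-hand side, in both: a single molecule. S7 carries a methyl group, O2 on a drawn double bond, and C8; C8 is a methylene joined to C1; C1 bears H1 and the varied group. Right-hand side, in both: two molecules. One is small, with the methyl group and O2 on S7, and the former H1 on O2. The other holds C1, C8 and the varied group. New on the right: the H1-O2 bond forms, and C1-C8 rises to a double bond. Gone from the left: H1-C1 breaks, and C8-S7 breaks. The sulfur-oxygen link, drawn double on the left-hand side, is drawn single on the right-hand side. Now the one change between members. The varied group stands on C1 on each side, directly on an atom whose bonds change. In the 2-methoxyphenyl member it is a benzene ring bonded to C1 through a ring carbon, with a methoxy group on the neighbouring ring carbon. In the trimethylsiloxy member it is an oxygen bonded to C1, and that oxygen bears a silicon with three methyl groups.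

One definition serves both members: right-hand side less left-hand side, taken between the separate, relaxed molecules of the two sides; lower means further towards the negative; at 1.0 kcal/mol or less apart, two reaction energies are too close to call; what is compared throughout is the electronic reaction energy at B3LYP-D3(BJ)/def2-SVP; reactants and products keep their gas-phase structures, and the solvent model is applied to these in a single-point calculation.

The 2-methoxyphenyl member has a reaction energy of 12.2 kcal/mol in the gas phase, the trimethylsiloxy member one of 11.7 kcal/mol; with a difference of 0.5 kcal/mol no lower member is named.

The reaction energies in a conductor-like polarizable continuum model of toluene are 12.5 kcal/mol (the 2-methoxyphenyl member) and 11.3 kcal/mol (the trimethylsiloxy member): a difference of 1.2 kcal/mol, and the trimethylsiloxy member lies lower.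

The difference, the trimethylsiloxy member's reaction energy less the 2-methoxyphenyl member's, is what a formal exchange would cost or give: the trimethylsiloxy member's reaction forwards together with the 2-methoxyphenyl member's backwards.

Putting the conductor-like model of toluene in place of the gas phase shifts the 2-methoxyphenyl member's reaction energy by +0.3 kcal/mol and the trimethylsiloxy member's by -0.4 kcal/mol; that takes the difference from -0.5 kcal/mol to -1.2 kcal/mol: a change of 0.7 kcal/mol.

For 74 counted pairs from 69 reactions of the class, by size, reaction energies shift by 0.3 kcal/mol in the median and differences change by 0.5 kcal/mol; eight in ten differences change by no more than 0.9 kcal/mol; a lower member can be named in the gas phase in 47 pairs: in the conductor-like model of toluene the same member is lower in 44, the other in none, and the call is too close in 3; the pairs counted for the class include this pair.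

In the case of one more pair from this class, the difference in the gas phase serves as the estimate in the conductor-like model of toluene, to within 0.9 kcal/mol eight times out of ten; the ranking is kept in 44 of 47 ranked pairs; here the difference is no steadier than a single reaction energy, whose median shift is 0.3 kcal/mol against 0.5 kcal/mol; the counts compare one setting with the other and give no verdict on the continuum model.

Carried over unchanged, this pair's difference would be off by 0.7 kcal/mol, within the 0.9 kcal/mol allowed; and a ranking is possible in the conductor-like model of toluene (the trimethylsiloxy member lower) but not in the gas phase.

How often such an estimate holds was counted on some computed cases of the class; for further cases it may hold less often.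

A basis as small as def2-SVP describes oxidised sulfur poorly. The gas-phase reaction energies are better taken from ωB97M-V/def2-TZVP, which on the same geometries gives +20.0 kcal/mol for the 2-methoxyphenyl member and +16.9 kcal/mol for the trimethylsiloxy member. By those values the trimethylsiloxy member has the lower reaction energy.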